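`N#CC/[C:4]([CH3:8])=[CH:3]/[CH:9]=[O:6]`

C4 carries the methyl carbon C8 and a methylene group bearing the cyano group, and it is doubly bonded to C3. C3 is singly bonded to C9, the carbon of an aldehyde group, and C9 is doubly bonded to O6. H8 is one of the hydrogens on C8. The reaction as drawn is `N#CC/[C:4]([CH3:8])=[CH:3]/[CH:9]=[O:6]>>N#CC[C:4](=[CH2:8])/[CH:3]=[CH:9]\[OH:6]`. The step drawn here, read from left to right, is a [1,5] sigmatropic shift of hydrogen from a methyl group, cis to the carbonyl group, to the oxygen of an enone or enal, giving a dienol. H8 moves from C8 to O6: H8-C8 breaks and H8-O6 forms. C8-C4 rises to a double bond, C3-C9 rises to a double bond, C4-C3 drops to a single bond and C9-O6 drops to a single bond. In the drawn product C8 is a terminal methylene carbon, O6 carries the former H8, and the cyano group stays on its methylene.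

From these structures one would expect the path to run in one stage, with no intermediate. The forecaster reasoned that the two bonds to H8 would change together, with neither running ahead of the other. The forecaster judged that the dienol would be less stable than the enal because a strong carbon-oxygen double bond would be traded for a weaker carbon-carbon double bond and an enol. The step should therefore be uphill. An uphill step of this kind should have a late transition state, and the forecaster argued that this balance would also push the barrier upward.

Throughout, energies are given in electronic energy at B3LYP-D3(BJ)/def2-SVP in the gas phase and a barrier is counted from the minimum at the reactant end of the path, unless something else is named. The bond orders are of Wiberg's kind, in the IAO basis and the charges are IAO charges. Concerning the shape of the path, the blind forecast that the path would run in one stage holds: the path runs in one stage.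

Where does the transition state lie? 43% of the stretch of the path in which the bonds change lies before the transition state. Attention goes to H8-O6 and H8-C8: at 43% of the stretch of the path in which the bonds change, the electronic energy at B3LYP-D3(BJ)/def2-SVP in the gas phase is 27.5 kcal/mol above the minimum at the reactant end of the path, with H8-O6 at 1.24 Å (bond order 0.43), H8-C8 at 1.41 Å (0.42). The calculation gives a barrier that comes to 30.2 kcal/mol in electronic energy above the minimum at the reactant end of the path at ωB97M-V/def2-TZVP//B3LYP-D3(BJ)/def2-SVP in the gas phase. The path's own profile shows a barrier that comes to 27.5 kcal/mol in electronic energy above the minimum at the reactant end of the path at B3LYP-D3(BJ)/def2-SVP in the gas phase. The blind forecast of 38.0 kcal/mol for the barrier in electronic energy above the minimum at the reactant end of the path at B3LYP-D3(BJ)/def2-SVP in the gas phase was 10.5 kcal/mol too high.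

How far along is the transition state? The blind forecast that the transition state would be late does not hold: early or late is judged here by the bond orders: on average the two forming and breaking bonds have come 54% of their way at the transition state (early under 40%, late over 60%), which makes it central; the place on the way, in per cent of the stretch, is a second measure. In what sequence do the two bonds change? H8-C8 has made half of its change by 40% of the stretch of the path in which the bonds change, and H8-O6 has made half of its change by 42% of that stretch. The blind forecast that the two bonds would change together along the path is left without a verdict here.

H8-O6 and H8-C8 are then looked at again: at 94% of the stretch of the path in which the bonds change, the electronic energy at B3LYP-D3(BJ)/def2-SVP in the gas phase is 15.1 kcal/mol above the minimum at the reactant end of the path, with H8-O6 at 0.98 Å (bond order 0.77), H8-C8 at 1.90 Å (0.07). The path goes on beyond the point at 94% of that stretch: the energy there is still 4.7 kcal/mol above the minimum at the product end of the path. The step has a reaction energy that comes to 10.4 kcal/mol in electronic energy between the minima at the two ends of the path at B3LYP-D3(BJ)/def2-SVP in the gas phase.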